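`C[Si](C)(C)O[C:9]1=[C:3](C)[CH2:8][O:5][C:2](=O)[CH2:4]1`

The reactant is a six-membered lactone ring. Its ring atoms run C9, C3, C8, O5, C2, C4. C9 carries a trimethylsilyloxy group and C3 a methyl group, and these two atoms share the ring double bond. C2 is the carbonyl carbon of the ester group, bonded to O5 and to C4. C8 is a methylene carbon linking C3 to O5, and C4 is a methylene carbon linking C9 to C2.

What changes? The step as drawn is `C[Si](C)(C)O[C:9]1=[C:3](C)[CH2:8][O:5][C:2](=O)[CH2:4]1>>C[Si](C)(C)O[C:9]([C:3](C)=[CH2:8])=[CH2:4].O=[C:2]=[O:5]`. As drawn, from left to right, this step is a retro-hetero-Diels-Alder loss of carbon dioxide from a 3,6-dihydro-2-pyranone to a diene. C4-C2 breaks and C8-O5 breaks. C4-C9 rises to a double bond, and C3-C8 rises to a double bond. C9-C3 drops to a single bond, and O5-C2 rises to a double bond.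

What should this cost, and what should it return? The forecaster reasoned that breaking a carbon-carbon and a carbon-oxygen sigma bond in one step would be intrinsically costly. It thought that the siloxy donor might lower the barrier slightly. The forecaster pictured a trade of two sigma bonds for two pi bonds. It judged that the second carbonyl of carbon dioxide would be very strong, and that the fragmentation would run downhill in electronic energy.

How high is the barrier? Unless something else is named, an energy here is an electronic energy at ωB97M-V/def2-TZVP on geometries from B3LYP-D3(BJ)/def2-SVP in the gas phase, and a barrier is counted from the reactant at its lowest located minimum. The calculation finds a barrier of 34.5 kcal/mol in electronic energy above the reactant at its lowest located minimum at ωB97M-V/def2-TZVP//B3LYP-D3(BJ)/def2-SVP in the gas phase. The blind forecast of 36.0 kcal/mol for the barrier in electronic energy above the reactant at its lowest located minimum at ωB97M-V/def2-TZVP//B3LYP-D3(BJ)/def2-SVP in the gas phase was 1.5 kcal/mol too high, which counts as a hit.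

From where else can the count start? The minimum at the end of the path offers a second starting point, which gives a barrier of 34.5 kcal/mol in electronic energy above the minimum at the reactant end of the path at ωB97M-V/def2-TZVP//B3LYP-D3(BJ)/def2-SVP in the gas phase.

What do other levels make of the same saddle point? The barrier in electronic energy above the reactant at its lowest located minimum in the gas phase, always with the saddle point and the minima on both sides as optimised at B3LYP-D3(BJ)/def2-SVP, comes to 28.8 kcal/mol at B3LYP-D3(BJ)/def2-SVP, 38.0 kcal/mol at M06-2X/6-31G(d), 32.3 kcal/mol at PBE0-D3(BJ)/def2-TZVP and 34.5 kcal/mol at ωB97M-V/def2-TZVP. Take the level of the geometries as the base. Going from B3LYP-D3(BJ)/def2-SVP to M06-2X/6-31G(d)//B3LYP-D3(BJ)/def2-SVP, in electronic energy in the gas phase, raises the barrier, counted from the reactant at its lowest located minimum, by 9.2 kcal/mol. Going from B3LYP-D3(BJ)/def2-SVP to PBE0-D3(BJ)/def2-TZVP//B3LYP-D3(BJ)/def2-SVP, in electronic energy in the gas phase, raises the barrier, counted from the reactant at its lowest located minimum, by 3.5 kcal/mol.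

What does a surrounding continuum do? Going from the gas phase to a conductor-like polarizable continuum model of acetonitrile at B3LYP-D3(BJ)/def2-SVP, in electronic energy, lowers the barrier, counted from the reactant at its lowest located minimum, by 4.7 kcal/mol, and going from the gas phase to the SMD (solvation model based on density) continuum model of acetonitrile at B3LYP-D3(BJ)/def2-SVP, in electronic energy, lowers the barrier, counted from the reactant at its lowest located minimum, by 3.3 kcal/mol. Going from the gas phase to a conductor-like polarizable continuum model of toluene at B3LYP-D3(BJ)/def2-SVP, in electronic energy, lowers the barrier, counted from the reactant at its lowest located minimum, by 2.4 kcal/mol, and going from the gas phase to the SMD (solvation model based on density) continuum model of toluene at B3LYP-D3(BJ)/def2-SVP, in electronic energy, lowers the barrier, counted from the reactant at its lowest located minimum, by 1.1 kcal/mol.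

Where does the step lead? The path shows a reaction energy of -0.2 kcal/mol in electronic energy between the minima at the two ends of the path at ωB97M-V/def2-TZVP//B3LYP-D3(BJ)/def2-SVP in the gas phase. The optimising level yields a reaction energy of -1.0 kcal/mol in electronic energy between the minima at the two ends of the path at B3LYP-D3(BJ)/def2-SVP in the gas phase. The separated products show a reaction energy of 1.5 kcal/mol in electronic energy between the separate, relaxed molecules of the two sides at ωB97M-V/def2-TZVP//B3LYP-D3(BJ)/def2-SVP in the gas phase. The blind forecast of -11.0 kcal/mol for the reaction energy in electronic energy between the separate, relaxed molecules of the two sides at ωB97M-V/def2-TZVP//B3LYP-D3(BJ)/def2-SVP in the gas phase was 12.5 kcal/mol too low.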